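Two new bonds have to be made in `C[C:5](C)=[S+:7][O-:4].Fc1ccc([C:2]#[CH:6])cc1>>C[C:5]1(C)[S:7][O:4][CH:6]=[C:2]1c1ccc(F)cc1`: C5-C2 and O4-C6. No drawn bond has to break outright. C5-S7 drops to a single bond, while C2-C6, a triple bond on the left, stands as the ring double bond on the right. C5 carries its two methyl groups into the product, C2 carries the fluorophenyl ring, and C6 keeps its hydrogen. The formal charges on S7 and O4 are gone on the right, and the product holds a ring of five atoms with sulfur and oxygen side by side. The step drawn here, read from left to right, is a 1,3-dipolar cycloaddition of a sulfine (a thiocarbonyl oxide) to an alkyne.

Two questions stay open from the drawing. How high is the saddle point that joins the two molecules? And when the kind of energy changes, does that height stay put, and in which direction does it move if it moves?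

Unless something else is named, barriers are counted from the separated molecules and given in electronic energy, in the gas phase, at ωB97M-V/def2-TZVP//B3LYP-D3(BJ)/def2-SVP. On that footing the calculation arrives at a barrier that comes to 24.1 kcal/mol above the separated molecules, in electronic energy at ωB97M-V/def2-TZVP//B3LYP-D3(BJ)/def2-SVP in the gas phase. Every further kind of energy in this discussion is read against that figure.

Zero-point energy comes next, and with it the saddle point stands at a barrier that comes to 25.1 kcal/mol above the separated molecules, in electronic energy with zero-point energy at ωB97M-V/def2-TZVP//B3LYP-D3(BJ)/def2-SVP in the gas phase. The barrier, counted from the separated molecules, moves by 1.0 kcal/mol when electronic energy with zero-point energy takes the place of electronic energy at B3LYP-D3(BJ)/def2-SVP in the gas phase: the two values count as about the same.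

The enthalpy of activation is the difference in enthalpy between the transition state and the separated reactants, that is, the heat taken up on reaching the saddle point at constant pressure. For this step the calculation reaches a barrier that comes to 24.6 kcal/mol above the separated molecules, in enthalpy at ωB97M-V/def2-TZVP//B3LYP-D3(BJ)/def2-SVP in the gas phase. The barrier, counted from the separated molecules, moves by 0.5 kcal/mol when enthalpy takes the place of electronic energy at B3LYP-D3(BJ)/def2-SVP in the gas phase: the two values count as about the same.

Free energy follows, in its harmonic form, and the figure becomes a barrier that comes to 37.9 kcal/mol above the separated molecules, in free energy (harmonic, 1 atm) at ωB97M-V/def2-TZVP//B3LYP-D3(BJ)/def2-SVP in the gas phase. The barrier, counted from the separated molecules, rises by 13.8 kcal/mol when free energy (harmonic, 1 atm) takes the place of electronic energy at B3LYP-D3(BJ)/def2-SVP in the gas phase.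

How does the treatment of the low modes enter? With the low modes after Grimme, the value stands at a barrier that comes to 38.7 kcal/mol above the separated molecules, in free energy (low modes after Grimme, 1 atm) at ωB97M-V/def2-TZVP//B3LYP-D3(BJ)/def2-SVP in the gas phase.

What remains is the standard state. Harmonic free energy at the second standard state comes out as a barrier that comes to 36.0 kcal/mol above the separated molecules, in free energy (harmonic, 1 M) at ωB97M-V/def2-TZVP//B3LYP-D3(BJ)/def2-SVP in the gas phase. With the low modes after Grimme, that standard state brings a barrier that comes to 36.9 kcal/mol above the separated molecules, in free energy (low modes after Grimme, 1 M) at ωB97M-V/def2-TZVP//B3LYP-D3(BJ)/def2-SVP in the gas phase.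

Where does the step lead? The step has a -47.4 kcal/mol reaction energy between the minima at the two ends of the path, in electronic energy at B3LYP-D3(BJ)/def2-SVP in the gas phase. The path shows a -39.0 kcal/mol reaction energy between the minima at the two ends of the path, in electronic energy at ωB97M-V/def2-TZVP//B3LYP-D3(BJ)/def2-SVP in the gas phase.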